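`O=c1o[cH:2][cH:6][cH:8][c:9]1Cl.CS[C:3]#[C:1]C`

Which bonds have to be made and broken between C9, C3, C2 and C1 in `O=c1o[cH:2][cH:6][cH:8][c:9]1Cl.CS[C:3]#[C:1]C>>CS[C:3]1=[C:1](C)[C@H:2]2OC(=O)[C@:9]1(Cl)[CH:8]=[CH:6]2`?

As drawn, from left to right, this step is a Diels-Alder reaction of a 2-pyrone with an alkyne.

Two bonds form, C9-C3 and C2-C1, and none breaks.

What are the two molecules? The pyrone `O=c1o[cH:2][cH:6][cH:8][c:9]1Cl` is a six-membered ring of five carbons and one oxygen, with a carbonyl carbon between that oxygen and C9. The alkyne `C[C:1]#[C:3]SC` has its triple bond between C3 and C1.

What sits at the reacting atoms? C9 carries the chlorine and is bonded to the carbonyl carbon, and C2 carries a hydrogen and is bonded to the ring oxygen. C3 carries the methylthio group, and C1 carries a methyl group.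

Which other bonds are redrawn? C6-C2 and C9-C8 are double in the pyrone, and each drops to a single bond. C8-C6 rises to a double bond. C3-C1 is a double bond in the product.

What is the shape of the product? In `CS[C:3]1=[C:1](C)[C@@H:2]2[CH:6]=[CH:8][C@@:9]1(Cl)C(=O)O2`, C2 and C9 are joined by three bridges of two atoms each: the ring oxygen with the carbonyl carbon, C6 with C8, and C1 with C3.

A barrier is counted from the separated molecules; no structure was relaxed in a solvent model: each such model acts on the gas-phase geometries as they are; the level is B3LYP-D3(BJ)/def2-SVP throughout, and the kind of energy is electronic.

In the gas phase this step's barrier is 14.8 kcal/mol; in a conductor-like polarizable continuum model of toluene it is 15.7 kcal/mol, and the shift is +0.9 kcal/mol.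

Looking at all 389 counted steps of this class, the median shift of the barrier is +0.7 kcal/mol; eight of ten lie between +0.3 kcal/mol and +1.2 kcal/mol; this step belongs to those counted and lies within that span.

As for a further step of this class, add 0.7 kcal/mol to its barrier in the gas phase to estimate the one in the conductor-like model of toluene, in most cases within 0.5 kcal/mol (so far does the span reach from its median); no error of a continuum model is in that margin, only the spread of the shift; the margin of this class is larger than half of its median shift (0.5 kcal/mol against 0.7 kcal/mol): in eight of ten counted steps the barrier shifts the same way, by +0.3 kcal/mol at one end and +1.2 kcal/mol at the other.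

On the present step 14.8 kcal/mol plus 0.7 kcal/mol comes out at 15.5 kcal/mol; in the conductor-like model of toluene the calculation finds 15.7 kcal/mol; the two lie 0.2 kcal/mol apart, inside the margin; without the 0.7 kcal/mol of the rule the gap is 0.9 kcal/mol.

How often such an estimate holds was counted on some computed cases of the class; for further cases it may hold less often.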